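In the drawn reaction, `[CH:4]#[N+:5][CH2-:6].C[C:3](C)=[CH:9]C=O>>C[C:3]1(C)[CH2:6][N:5]=[CH:4][C@H:9]1C=O`, two methyl groups sit on C3 of the alkene, and an aldehyde group and one hydrogen sit on C9. The step drawn here, read from left to right, is a 1,3-dipolar cycloaddition of a nitrile ylide to an alkene.

What sits at the ends of the ylide? C4 carries one hydrogen and is triply bonded to N5, which bears the formal positive charge. C6, a methylene end bonded to N5, bears the formal negative charge.

Which bonds change? C4-C9 forms, joining the hydrogen-bearing end of the ylide to the carbon with the aldehyde group. C6-C3 forms, joining the methylene end to the carbon with the two methyl groups. C9-C3 drops to a single bond, and C4-N5 drops from a triple to a double bond.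

What is the product? It is a five-membered ring of C3, C6, N5, C4 and C9, with a carbon-nitrogen double bond and no formal charges, and C9 is drawn as a stereocentre.

The structures are the gas-phase ones throughout, and a solvent model is laid on them in single-point calculations; the level is B3LYP-D3(BJ)/def2-SVP throughout, and the kind of energy is electronic; the zero of every barrier is the separated molecules. In the gas phase this step's barrier is 3.3 kcal/mol; in a conductor-like polarizable continuum model of acetonitrile it is 4.0 kcal/mol; the shift with the change of medium is +0.7 kcal/mol.

Across the 166 steps counted in this class, the barrier shifts by a median of +1.8 kcal/mol, in eight of ten steps by +0.8 kcal/mol to +2.7 kcal/mol; this step belongs to those counted and lies below that span.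

As for a further step of this class, add 1.8 kcal/mol to the value in the gas phase, and the result estimates that step's barrier in the conductor-like model of acetonitrile; the margin that goes with the estimate is 1.0 kcal/mol (so far does the span reach from its median); what the margin covers is the shift's spread among the counted steps, not a model's error; at 1.0 kcal/mol the margin is over half of the median's 1.8 kcal/mol: the rule says which way the barrier shifts rather than how far. Taking this step as the case, 3.3 kcal/mol plus 1.8 kcal/mol is 5.1 kcal/mol, and the calculation in the conductor-like model of acetonitrile has 4.0 kcal/mol, so that 1.1 kcal/mol lies between the two, outside the margin; with nothing added the gap would be 0.7 kcal/mol: on this step the rule does worse than leaving the barrier as it is.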